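`COC(=O)[C:6]1=[C:5](C(F)F)[N:10](C)[C:1](=[O:8])[C:2]1=[O:4]>>COC(=O)[C:6](/[C:5](C(F)F)=[N:10]/C)=[C:2]=[O:4].[C-:1]#[O+:8]`

`COC(=O)[C:6]1=[C:5](C(F)(F)F)[N:10](C)[C:1](=[O:8])[C:2]1=O>>COC(=O)[C:6](/[C:5](C(F)(F)F)=[N:10]/C)=[C:2]=O.[C-:1]#[O+:8]`

Taken from left to right as drawn, the one reaction is a loss of carbon monoxide from a pyrrole-2,3-dione to an imidoylketene and so is the other.

Both members start from the same kind of molecule: one five-membered ring with a methyl ester, a methyl group on the ring nitrogen and two neighbouring ring carbonyls. Going round the ring, N10 is bonded to the carbonyl carbon C1, C1 to the carbonyl carbon C2, C2 to C6, C6 to C5 by the ring double bond, and C5 back to N10. The ester stands on C6. The right-hand side of each reaction holds two molecules: carbon monoxide, made up of C1 and O8, and an open-chain ketene that holds all the other heavy atoms.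

The drawn changes are the same in both members. N10-C1 breaks and C1-C2 breaks, and the ring is gone. N10-C5 rises to a double bond, C2-C6 rises to a double bond, and C1-O8 rises to a triple bond. C6-C5 drops to a single bond. C6, C2 and the oxygen on C2 make up the ketene unit.

The one group that is changed stands on C5. The difluoromethyl member has a difluoromethyl group there, with one hydrogen and two fluorines on its carbon; the trifluoromethyl member has a trifluoromethyl group, with three fluorines. On the left-hand side the group sits on the ring atom C5; on the right-hand side it sits on C5 as the carbon of the double bond to N10. On both sides it is directly on an atom whose bonds change, and that atom is bonded to N10 and C6, whose bonds change as well.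

Structures are not part of the comparison: reactants and products are those of B3LYP-D3(BJ)/def2-SVP, and so are the harmonic frequencies; a reaction energy is, for both members, the difference between the separate, relaxed molecules of the two sides, left-hand side subtracted from right-hand side; neither the level nor the medium changes: each number is a reaction energy at B3LYP-D3(BJ)/def2-SVP in the gas phase; which member has the lower, that is the more negative, reaction energy is said only for differences above 1.0 kcal/mol; a molecule's zero-point-corrected energy takes in, beside the electronic energy, the energy that its harmonic vibrations keep at absolute zero.

The reaction energies in electronic energy are 39.9 kcal/mol (the difluoromethyl member) and 35.2 kcal/mol (the trifluoromethyl member): the trifluoromethyl member is lower in reaction energy by 4.7 kcal/mol.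

For the reaction energy in the zero-point-corrected energy the calculation returns 35.2 kcal/mol for the difluoromethyl member and 30.6 kcal/mol for the trifluoromethyl member; the two differ by 4.6 kcal/mol, with the trifluoromethyl member the lower.

On paper, the trifluoromethyl member's reaction forwards and the difluoromethyl member's backwards add up to an exchange, whose energy is the trifluoromethyl member's reaction energy less the difluoromethyl member's.

As the kind of energy changes, the difluoromethyl member's reaction energy shifts by -4.7 kcal/mol, the trifluoromethyl member's by -4.6 kcal/mol: the difference goes from -4.7 kcal/mol to -4.6 kcal/mol, a change of 0.1 kcal/mol.

For this class the count runs over 202 pairs, which draw on 139 reactions: the median sizes are 4.8 kcal/mol for the shift of a reaction energy and 0.1 kcal/mol for the change of a difference; in eight pairs out of ten the change stays at 0.2 kcal/mol or less; a lower member is named in electronic energy in 150 pairs; in the zero-point-corrected energy that member stays lower in 149, gives way in none, and the call is too close in 1; this pair was itself counted.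

For one more pair from the class, no correction is applied: the difference in electronic energy is taken over in the zero-point-corrected energy, and eight times out of ten that misses by 0.2 kcal/mol or less; in 149 of the 150 ranked pairs the lower member stays the same; single reaction energies are shifted at least twice as much, 4.8 kcal/mol against 0.1 kcal/mol in the median; the 0.2 kcal/mol reflects how the differences scatter, not how accurate the harmonic treatment is.

For this pair the rule is off by 0.1 kcal/mol, a miss within the 0.2 kcal/mol that covers eight pairs in ten; in electronic energy as in the zero-point-corrected energy, the lower reaction energy belongs to the trifluoromethyl member.

How often such an estimate holds was counted on some computed cases of the class; for further cases it may hold less often.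

B3LYP-D3(BJ)/def2-SVP puts the electronic reaction energies too high: on the same geometries ωB97M-V/def2-TZVP gives +29.3 kcal/mol for the difluoromethyl member and +24.4 kcal/mol for the trifluoromethyl member.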